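The forecaster saw the structures and the bonds that change, and it saw no number of the calculation. The reaction as drawn is `O=C(c1[nH]c2c(c(F)c(cc2)Oc2ncn[n:3]3[cH:6][c:4]([O:1][CH2:2][CH:5]=[CH2:9])c(c23)C)c1)O>>C(c1cc2c(c(OC3=NC=N[N:3]4C3=C(C)[C:4]([C@@H:6]4[CH2:9][CH:5]=[CH2:2])=[O:1])ccc2[nH]1)F)(O)=O`.

In kind, the step is the Claisen rearrangement of an allyl aryl ether.

In the reactant, O1 links C4 of the five-membered ring to the allyl chain of C2, C5 and C9. C6 is the neighbouring ring carbon, bonded to C4 and to the bridgehead nitrogen N3. The six-membered ring fused to this ring carries the aryloxy group. In the product, C9 is bonded to C6, C2 is a terminal alkene carbon double-bonded to C5, and O1 is a carbonyl oxygen on C4. So C2-O1 breaks, C9-C6 forms, C9-C5 drops to a single bond, and both C5-C2 and O1-C4 rise to double bonds.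

From these structures the forecaster reasoned that the cost would have two parts. The first would be the price of partly breaking the ether bond before the new carbon-carbon bond is well formed. The second would be the dearomatisation of the five-membered ring. The forecaster judged that ring to be less aromatic than benzene. It reasoned that C6 should be fairly nucleophilic beside the nitrogen donor. The forecaster expected the pull of the electron-poor triazine ring on the nitrogen lone pair to temper this somewhat. The forecaster assumed that the indole and acid groups would be spectators. It concluded that these features would put the barrier below that of a simple allyl aryl ether.

For the transition state it pictured bond breaking running ahead of bond making. The forecaster expected C2-O1 to be stretched beyond its normal length. The forecaster expected C9-C6 to be long, since a five-membered ring carbon with a fairly early dearomatisation should need no close approach.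

The energies come next. Energies and geometries rest on OrbMol v2 (a neural network potential). Barriers count from the minimum on the reactant side, in gas-phase electronic energy. The step as a whole carries a -4.4 kcal/mol reaction energy, from the first minimum to the last. The reactant faces a 31.1 kcal/mol barrier. The blind guess of 31.0 kcal/mol for the barrier proved 0.1 kcal/mol too low. The barrier comes from one starting conformer.

The geometry of the saddle point is the remaining question. The bond orders are Wiberg values, taken from GFN2-xTB. For the two bonds drawn as made and broken, the saddle point shows a C9-C6 bond order of 0.36 at the transition state and a C2-O1 bond order of 0.37. Around C4 and C6, it has a C4-C6 bond order of 1.17, a C6-N3 bond order of 1.18 and an O1-C4 bond order of 1.40. In the allyl chain, it has a C5-C2 bond order of 1.45 and a C9-C5 bond order of 1.47.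

The distances complete the picture. The ether bond appears in the reactant with a C2-O1 distance of 1.44 Å at the reactant end of the path, and in the saddle point with C2-O1 measuring 2.00 Å at the transition state. The guess of 2.05 Å for C2-O1 ended up 0.05 Å too long. The new carbon-carbon bond appears in the product with a C9-C6 length of 1.53 Å at the path's product end, and in the saddle point with C9-C6 measuring 2.14 Å at the saddle point. The forecast of 2.30 Å for C9-C6 ended up 0.16 Å too long. The potential imitates ωB97M-V in def2-TZVPD. To agree with DFT on similar steps, the energy of the saddle point was lowered by three tenths of a kcal/mol.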